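Two groups next to the reacting atoms can be read off the drawing of the starting material: an aryl ring on nitrogen and an acetyl group on oxygen. The reaction is `COC(=O)c1ccc(/[N:5]=[C:8](\C)[O:1][C:2](C)=O)cc1>>COC(=O)c1ccc([N:5]([C:8](C)=[O:1])[C:2](C)=O)cc1`. On the left, N5 carries the benzene ring, whose other substituent, a methyl ester group, stands opposite it, and N5 is doubly bonded to C8. C8 carries a methyl group and O1, and O1 links C8 to C2, the carbonyl carbon of the acetyl group. On the right, N5 carries the benzene ring and two acetyl groups, one built on C8 and one on C2. The acetyl group on O1 has moved to N5: N5-C2 forms, O1-C2 breaks, C8-O1 rises to a double bond and C8-N5 drops to a single bond. As drawn, from left to right, this step is a Mumm rearrangement.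

The saddle point of this step and the minima on both sides were optimised at B3LYP-D3(BJ)/def2-SVP, and each other level named below is a single point on those structures. Two questions stay open. How high is the barrier to this transfer of the acetyl group, and how far does its value differ from one level to the next? Unless something else is named, an energy here is an electronic energy at B3LYP-D3(BJ)/def2-SVP in the gas phase, and a barrier is counted from the reactant at its lowest located minimum.

The shifts come first, each counted from the level of the optimisation. Going from B3LYP-D3(BJ)/def2-SVP to M06-2X/def2-TZVP//B3LYP-D3(BJ)/def2-SVP, in electronic energy in the gas phase, raises the barrier, counted from the reactant at its lowest located minimum, by 5.1 kcal/mol. Next stand two levels that share a functional and differ in basis set. For the first of them, going from B3LYP-D3(BJ)/def2-SVP to PBE0-D3(BJ)/def2-SVP//B3LYP-D3(BJ)/def2-SVP, in electronic energy in the gas phase, moves the barrier, counted from the reactant at its lowest located minimum, by 0.2 kcal/mol, which counts as about the same. For the second, going from B3LYP-D3(BJ)/def2-SVP to PBE0-D3(BJ)/def2-TZVP//B3LYP-D3(BJ)/def2-SVP, in electronic energy in the gas phase, moves the barrier, counted from the reactant at its lowest located minimum, by 0.1 kcal/mol, which counts as about the same. The remaining two levels each have a functional and a basis set of their own. With the first of these, going from B3LYP-D3(BJ)/def2-SVP to ωB97M-V/def2-TZVP//B3LYP-D3(BJ)/def2-SVP, in electronic energy in the gas phase, raises the barrier, counted from the reactant at its lowest located minimum, by 2.9 kcal/mol. With the second, going from B3LYP-D3(BJ)/def2-SVP to ωB97X-D/6-311+G(d,p)//B3LYP-D3(BJ)/def2-SVP, in electronic energy in the gas phase, raises the barrier, counted from the reactant at its lowest located minimum, by 2.1 kcal/mol.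

The barriers themselves come next, with the level of the optimisation at their head and the other levels in the order just taken. With the saddle point and the minima on both sides kept as optimised at B3LYP-D3(BJ)/def2-SVP, the barrier in electronic energy above the reactant at its lowest located minimum in the gas phase comes to 17.8 kcal/mol at B3LYP-D3(BJ)/def2-SVP, 22.9 kcal/mol at M06-2X/def2-TZVP, 17.6 kcal/mol at PBE0-D3(BJ)/def2-SVP, 17.7 kcal/mol at PBE0-D3(BJ)/def2-TZVP, 20.7 kcal/mol at ωB97M-V/def2-TZVP and 19.9 kcal/mol at ωB97X-D/6-311+G(d,p).

What energy, then, separates the two ends of the step, `COC(=O)c1ccc(/N=C(\C)OC(C)=O)cc1` and `COC(=O)c1ccc(N(C(C)=O)C(C)=O)cc1`? The optimised minima carry a reaction energy of -13.2 kcal/mol in electronic energy between the separate, relaxed molecules of the two sides at B3LYP-D3(BJ)/def2-SVP in the gas phase. Beside it stands a reaction energy of -9.9 kcal/mol in electronic energy between the separate, relaxed molecules of the two sides at M06-2X/def2-TZVP//B3LYP-D3(BJ)/def2-SVP in the gas phase. The two levels that share a functional give a reaction energy of -13.6 kcal/mol in electronic energy between the separate, relaxed molecules of the two sides at PBE0-D3(BJ)/def2-SVP//B3LYP-D3(BJ)/def2-SVP in the gas phase and a reaction energy of -11.1 kcal/mol in electronic energy between the separate, relaxed molecules of the two sides at PBE0-D3(BJ)/def2-TZVP//B3LYP-D3(BJ)/def2-SVP in the gas phase. Then comes a reaction energy of -11.0 kcal/mol in electronic energy between the separate, relaxed molecules of the two sides at ωB97M-V/def2-TZVP//B3LYP-D3(BJ)/def2-SVP in the gas phase. The final single point brings a reaction energy of -12.9 kcal/mol in electronic energy between the separate, relaxed molecules of the two sides at ωB97X-D/6-311+G(d,p)//B3LYP-D3(BJ)/def2-SVP in the gas phase.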